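`CC(=O)N/[CH:3]=[CH:6]/C.[H][H]`

Question: for the reaction below, describe the path from the two reactants to the product and state where its barrier lies.

Answer: C3 carries the nitrogen of the acetylamino group and one hydrogen, C6 carries a methyl group and one hydrogen, and the second reactant is the hydrogen molecule Ha-Hb. The nitrogen also bears the acetyl carbonyl, whose carbon carries a methyl group of its own. The reaction as drawn is `CC(=O)N/[CH:3]=[CH:6]/C.[H][H]>>CC(=O)N[CH2:3][CH2:6]C`. On the right of the arrow C3 bears Ha and C6 bears Hb, so the bonds that form are C3-Ha and C6-Hb. Ha-Hb breaks, and C3-C6 drops to a single bond. The nitrogen stays on C3 and the methyl group stays on C6 on both sides of the arrow, and the carbonyl group is drawn the same on both sides. At the transition state, C3, C6, Ha and Hb form a ring of four atoms. Open at this stage are the position of the transition state, the height of the barrier and the order in which the bonds change.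

The level is B3LYP-D3(BJ)/def2-SVP in the gas phase and the energies are given in electronic energy, unless something else is named; a barrier is counted from the complex of the two partners. Charges are IAO charges and bond orders are Wiberg bond orders in the IAO basis.

Follow the path from the reactant end by watching C3-Ha, C6-Hb and Ha-Hb. In the calculation, at 6% of the stretch of the path in which the bonds change the electronic energy at B3LYP-D3(BJ)/def2-SVP in the gas phase is 65.9 kcal/mol above the complex of the two partners, with C3-Ha at 2.07 Å (bond order 0.05), C6-Hb at 2.07 Å (0.05), Ha-Hb at 0.78 Å (0.92).

Where does the transition state lie? The transition state comes at 60% of the stretch of the path in which the bonds change. How far have the bond changes come there? Judged by how far the bond changes have come at the transition state, 46% on average (under 40% early, over 60% late), the transition state is central; the per cent of the stretch says where it lies on the way, which is another measure. How high is the path at that point? The calculation finds a barrier of 93.0 kcal/mol in electronic energy above the complex of the two partners at B3LYP-D3(BJ)/def2-SVP in the gas phase. Beside it stands a barrier of 97.1 kcal/mol in electronic energy above the complex of the two partners at ωB97M-V/def2-TZVP//B3LYP-D3(BJ)/def2-SVP in the gas phase.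

At the transition state, which of the two new bonds has come further? At the transition state, C6-Hb and C3-Ha are about equally far along. Do the two new bonds change together or one after the other? Along the path C6-Hb and C3-Ha change together. And Ha-Hb against each of them? Along the path Ha-Hb and C3-Ha change together, and along the path Ha-Hb and C6-Hb change together. Along the path the bonds change in one stage.

Past the transition state, C3-Ha, C6-Hb and Ha-Hb are again the bonds to read. There, at 98% of the stretch of the path in which the bonds change the electronic energy at B3LYP-D3(BJ)/def2-SVP in the gas phase is 47.9 kcal/mol above the complex of the two partners, with C3-Ha at 1.32 Å (bond order 0.87), C6-Hb at 1.32 Å (0.89), Ha-Hb at 1.48 Å (0.03). At 98% of that stretch the path is not yet at its end: the energy there lies 78.9 kcal/mol above the minimum at the product end of the path. The calculation gives a reaction energy of -31.0 kcal/mol in electronic energy between the minima at the two ends of the path at B3LYP-D3(BJ)/def2-SVP in the gas phase.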